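Which bonds have to be made and broken, and between which labelled atoms, when `FC(F)(F)c1ccc([C:1](=[O:6])[N-:5][N+:9]#[C:4]c2ccccc2)cc1>>FC(F)(F)c1ccc(-[c:1]2[o:6][c:4](-c3ccccc3)[n:9][n:5]2)cc1` is read from left to right? As drawn, from left to right, this step is a ring closure of an N-acyl nitrile imine to a 1,3,4-oxadiazole.

The answer starts with C4-O6, the one new bond: in the reactant these two atoms stand at opposite ends of an open chain, and in the product they are bonded to each other. The drawing severs no connection between two atoms; what is lost is one bond out of each of two multiple bonds. C1-O6, the carbonyl double bond of the reactant, drops to a single bond. C4-N9, drawn as a triple bond on the left, drops to a double bond. N5-C1, a single bond in the reactant, rises to a double bond.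

The reactant is one neutral molecule that carries two formal charges, negative on N5 and positive on N9. The product is one molecule with no formal charges, and both of those charges are gone from the drawing. It contains a five-membered ring made of two carbons, two nitrogens and one oxygen. At the reacting atoms, C1 is the carbonyl carbon and bears a phenyl ring with a trifluoromethyl group in the para position, and C4 bears an unsubstituted phenyl ring.

Throughout this class one molecule becomes another; a reaction energy here is the product side's energy less the reactant side's, taken between the reactant and the product, each at its lowest located minimum; everything here is at B3LYP-D3(BJ)/def2-SVP in the gas phase, the geometries and harmonic frequencies too; free energies are for ideal gases at 298.15 K, each species at 1 atm. This step's reaction energy: -31.4 kcal/mol in electronic energy, -27.7 kcal/mol in free energy; the correction is +3.7 kcal/mol. Of this correction +0.7 kcal/mol is zero-point energy and thermal enthalpy and +3.0 kcal/mol the entropy term. Leaving the class aside and counting all 14,077 computed steps in which one molecule becomes another, none larger than 26 non-hydrogen atoms, the median of the corrections is 0.0 kcal/mol and four in five fall between -1.7 kcal/mol and +2.8 kcal/mol; without a class to go by, the estimate is the electronic reaction energy itself, give or take 2.8 kcal/mol. In this class by itself 134 steps are counted: a median correction of +3.7 kcal/mol, with four in five from +3.3 kcal/mol to +4.4 kcal/mol; the step told here stands inside that range. To estimate the reaction energy in free energy of a further step of this class, add 3.7 kcal/mol to its electronic reaction energy and allow 0.7 kcal/mol (how far that range reaches from its median); both margins are on the correction between the two kinds of energy, neither on the level's own error. This step by the coarser rule: -31.4 kcal/mol unchanged, against -27.7 kcal/mol from the calculation, a gap of 3.7 kcal/mol, outside that rule's margin of 2.8 kcal/mol. With the class's median, -31.4 kcal/mol plus 3.7 kcal/mol, the estimate for this step, -27.7 kcal/mol, meets the computed value to the tenth; here the class's rule comes nearer. On the same geometries the more reliable ωB97M-V/def2-TZVP gives this step an electronic reaction energy of -39.7 kcal/mol.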